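`N#CC[N:2]=[N+:9]=[N-:7].C[C:4](CO)=[CH2:6]`

Straight off the drawing, the reacting atoms and what sits on them. The azide end N2 carries a cyanomethyl group, and the carbon of the cyano group stands two bonds away from N2. N9 is the central nitrogen of the azide, formally positive, bonded to N2 and N7 alone. N7 is the other end, formally negative, and bears no substituent. On the alkene, C4 carries a methyl group and a hydroxymethyl group and has no hydrogen, while C6 is a methylene end with two hydrogens. The reaction as drawn: `N#CC[N:2]=[N+:9]=[N-:7].C[C:4](CO)=[CH2:6]>>C[C@@:4]1(CO)[N:7]=[N:9][N:2](CC#N)[CH2:6]1`. As drawn, from left to right, this step is a 1,3-dipolar cycloaddition of an azide to an alkene.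

Now the atoms. Two bonds form, N2-C6 and N7-C4, and each joins an azide nitrogen to an alkene carbon. The pairing is worth writing down: N2, the nitrogen with the cyanomethyl group, goes to the methylene end C6, and the unsubstituted N7 goes to C4, the carbon with both substituents. C6-C4 drops to a single bond. N2-N9 drops to a single bond. N9-N7 is drawn as a double bond on both sides of the arrow. At the saddle point the reacting atoms form a ring of five atoms.

The product holds a new five-membered ring of three nitrogens and two carbons, with neutral N9 and N7 as drawn. C4 now bears the methyl group, the hydroxymethyl group, N7 and C6, and is drawn with a defined configuration. N2 now bears the cyanomethyl group, N9 and C6.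

Geometries from B3LYP-D3(BJ)/def2-SVP; on them electronic energies in the gas phase, barriers from the separated molecules. From B3LYP/def2-SVP to B3LYP-D3(BJ)/def2-SVP this step's barrier goes from 18.3 kcal/mol to 10.8 kcal/mol: by -7.5 kcal/mol. The class's own record, 443 steps computed alike: a median move of -7.8 kcal/mol, eight of ten from -9.4 kcal/mol to -6.3 kcal/mol: this step lies inside that span. What to allow for on a next step of this class computed alike: 1.6 kcal/mol around the barrier at B3LYP/def2-SVP with the class's median added, as in eight of ten or more of these steps. Tried on this step: 10.5 kcal/mol expected, 10.8 kcal/mol found at B3LYP-D3(BJ)/def2-SVP: off by 0.3 kcal/mol, inside the allowance.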